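`Cc1cc[nH:2][c:4](=[O:7])n1.[OH2:5]`

The bonds to account for are H2-N2, O5-H5, H2-O5 and O7-H5, in the step drawn as `Cc1cc[nH:2][c:4](=[O:7])n1.[OH2:5]>>Cc1cc[n:2][c:4]([OH:7])n1.[OH2:5]`. H2-N2 and O5-H5 break, and H2-O5 and O7-H5 form. The step drawn here, read from left to right, is a tautomerisation by a 1,3-proton shift over one relay molecule. Partner A is `Cc1cc[nH:2][c:4](=[O:7])n1`, which bears N2, C4, H2 and O7, and partner B is `[OH2:5]`, which bears H5 and O5.

Reading the drawing, N2 and O7 both sit on C4, so H2 leaves one neighbour of C4 and H5 lands on the other. C4-O7 drops to a single bond. The methyl group stands on the ring carbon next to the other ring nitrogen and takes no part in the bonds that change. O5 is the one oxygen of partner B: it takes H2 and gives up H5, so the hydrogen that ends on O7 is a different one from the hydrogen that leaves N2.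

Does O5 take H2 and give up H5 in a single motion, or does one pair of bonds run ahead of the other? Which partner gives electrons to which, what does it cost to bend each partner into shape, and how high is the climb?

Start with the saddle point. The optimised structure has lengths of 1.22 Å for H2-O5 and 1.21 Å for O7-H5 and 1.29 Å for H2-N2 and 1.23 Å for O5-H5 at the transition state. For comparison, the two bonds that break start from H2-N2 at 1.03 Å at the reactant end of the path and O5-H5 at 0.99 Å. The two that form end at H2-O5 at 0.99 Å at the product end of the path and O7-H5 at 0.99 Å.

How far has each bond come? The charges are IAO charges and the bond orders are of Wiberg's kind, in the IAO basis, at B3LYP-D3(BJ)/ma-def2-SVP (with p functions on hydrogen). On average the four forming and breaking bonds stand at 52% of their change in bond order at the transition state. The saddle point is central. As for the pairs of bonds, along the path O7-H5 and H2-O5 change together, and along the path O5-H5 and H2-N2 change together. Along the path the bonds change in one stage. Between the ring carbon and its oxygen, the structure shows a bond order of 1.28 for C4-O7 at the transition state.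

Now the electrons: which way do they go? The saddle point has a net charge of 0.01 e on partner A at the transition state and a net charge of -0.01 e on partner B at the transition state. On the orbital side, the gap from the HOMO of partner B to the LUMO of partner A at B3LYP-D3(BJ)/ma-def2-SVP (with p functions on hydrogen), 7.0 eV, is smaller than the gap from the HOMO of partner A to the LUMO of partner B at B3LYP-D3(BJ)/ma-def2-SVP (with p functions on hydrogen), 8.1 eV.

For energies, unless something else is named, barriers are counted from the separated molecules and given in electronic energy, in a conductor-like polarizable continuum model of water, at ωB97M-V/def2-TZVP//B3LYP-D3(BJ)/ma-def2-SVP (with p functions on hydrogen); the geometries were optimised in that medium too. What does it cost to bend each partner into shape? The electronic distortion energy of partner B at B3LYP-D3(BJ)/ma-def2-SVP (with p functions on hydrogen) in a conductor-like polarizable continuum model of water, 24.6 kcal/mol, is smaller than that of partner A, 28.8 kcal/mol. Against that cost stands an electronic interaction energy of -43.1 kcal/mol between the two distorted partners at the transition state at B3LYP-D3(BJ)/ma-def2-SVP (with p functions on hydrogen) in a conductor-like polarizable continuum model of water.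

How high is the climb? The calculation gives an 11.5 kcal/mol barrier at ωB97M-V/def2-TZVP//B3LYP-D3(BJ)/ma-def2-SVP (with p functions on hydrogen) in a conductor-like polarizable continuum model of water, in electronic energy, above the separated molecules. The step ends with a reaction energy of 4.5 kcal/mol at ωB97M-V/def2-TZVP//B3LYP-D3(BJ)/ma-def2-SVP (with p functions on hydrogen) in a conductor-like polarizable continuum model of water, in electronic energy, between the separate, relaxed molecules of the two sides.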